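Which groups sit on or next to the reacting atoms of `CC[C:2](C)=[N+:8]=[N-:9].C[C:3]#[C:7]CO>>CC[C@:2]1(C)[N:8]=[N:9][C:3](C)=[C:7]1CO`? As drawn, from left to right, this step is a 1,3-dipolar cycloaddition of a diazo compound to an alkyne. In the diazo compound `CC[C:2](C)=[N+:8]=[N-:9]`, C2 carries an ethyl group and a methyl group and no hydrogen, and it is doubly bonded to N8, which bears a formal plus charge. The terminal N9 bears a formal minus charge and no substituent. In the alkyne `C[C:3]#[C:7]CO`, C3 carries a methyl group and C7 carries a hydroxymethyl group, and neither carbon of the triple bond bears a hydrogen. The hydroxyl oxygen stands one carbon away from C7 and takes part in none of the bond changes.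

Which atoms of the two molecules meet? Two bonds form: C2-C7 and N9-C3. This pairing joins the carbon with the ethyl and methyl groups to the carbon with the hydroxymethyl group, and it joins the terminal nitrogen to the carbon with the methyl group.

What becomes of the bonds already present? C2-N8 drops to a single bond, and C7-C3 drops to a double bond. No atom leaves: everything in the two molecules ends up in one product.

What is new in the product? It holds a ring of five atoms, closed through C2, N8, N9, C3 and C7. C2 now has four single bonds, to the ethyl group, the methyl group, N8 and C7, and it is drawn as a stereocentre of one configuration. The formal charges on N8 and N9 are gone, and the product is drawn neutral at every atom.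

Gas phase, electronic energies, barriers from the separated molecules; the geometries come from B3LYP-D3(BJ)/def2-SVP. Between B3LYP/def2-SVP and B3LYP-D3(BJ)/def2-SVP this step's barrier moves by -9.0 kcal/mol: from 18.5 kcal/mol to 9.5 kcal/mol. In its class, 226 steps computed alike, the same change comes to -7.9 kcal/mol in the median and to between -9.7 kcal/mol and -6.2 kcal/mol in eight of ten: this step lies inside that span. What to allow for on a next step of this class computed alike: 1.8 kcal/mol around the barrier at B3LYP/def2-SVP with the class's median added, as in eight of ten or more of these steps. For this step too the sum came within the allowance: 10.6 kcal/mol, 1.1 kcal/mol from its barrier at B3LYP-D3(BJ)/def2-SVP.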